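The azide `Fc1c(F)c(F)c([N:9]=[N+:5]=[N-:2])c(F)c1F` carries a pentafluorophenyl ring on N9, the nitrogen at one end of its three-atom chain; N5 stands in the middle, and N2 at the other end bears no substituent. The alkene `CO[CH:4]=[CH2:1]` has a methoxy group on C4, with the oxygen bonded directly to that carbon, while C1 is a methylene end. Each end of the azide chain can meet each carbon of the alkene, and the two molecules can add in two orientations. Both lead to a ring of five atoms built from N9, N5, N2, C1 and C4.

In the orientation drawn as `Fc1c(F)c(F)c([N:9]=[N+:5]=[N-:2])c(F)c1F.CO[CH:4]=[CH2:1]>>CO[C@@H:4]1[N:2]=[N:5][N:9](c2c(F)c(F)c(F)c(F)c2F)[CH2:1]1`, N9-C1 forms and N2-C4 forms, and the methoxy-bearing carbon ends up bonded to the terminal nitrogen. This is the path named substituted carbon at terminal nitrogen, with the product `CO[C@H]1CN(c2c(F)c(F)c(F)c(F)c2F)N=N1`. In the orientation drawn as `Fc1c(F)c(F)c([N:9]=[N+:5]=[N-:2])c(F)c1F.CO[CH:4]=[CH2:1]>>CO[C@H:4]1[N:9](c2c(F)c(F)c(F)c(F)c2F)[N:5]=[N:2][CH2:1]1`, N9-C4 forms and N2-C1 forms, and the methoxy-bearing carbon ends up bonded to the nitrogen that holds the aryl ring. This is the path named substituted carbon at substituted nitrogen, with the product `CO[C@@H:4]1[CH2:1][N:2]=[N:5][N:9]1c1c(F)c(F)c(F)c(F)c1F`. In both orientations C1-C4 drops to a single bond, and N9-N5 drops to a single bond as well. The atoms are the same; the pairing of the ends is what differs.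

The forecaster reasoned that the fluorinated ring would drain electron density from the whole nitrogen chain. It reasoned that the methoxy group would make the alkene electron-rich. The forecaster expected that the filled orbital of the alkene would interact with the empty orbital of the azide. The filled orbital should have its weight on C1, and the empty orbital should concentrate on N2. A positive charge developing at C4 should be stabilised by the adjacent oxygen. The forecaster reasoned that C1 should bond to N2 and that N9 should close onto C4. The rival pairing would invert this match of charges and orbitals. The forecaster expected that the path forming N9-C4 and N2-C1 would have the lower barrier. It also guessed how wide the gap between the two barriers would be.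

The setting, unless another is named: electronic energy, ωB97M-V/def2-TZVP//B3LYP-D3(BJ)/def2-SVP, the gas phase, with a barrier measured from the separated molecules. On the question of the pairing, the blind forecast that the substituted carbon at substituted nitrogen path would have the lower barrier holds: the barrier in electronic energy above the separated molecules at ωB97M-V/def2-TZVP//B3LYP-D3(BJ)/def2-SVP in the gas phase on the substituted carbon at terminal nitrogen path, 21.5 kcal/mol, is higher than that on the substituted carbon at substituted nitrogen path, 16.7 kcal/mol. For the size of the separation, the blind forecast of 4.0 kcal/mol for the gap by which the substituted carbon at substituted nitrogen path would lie below the other, both barriers taken in electronic energy above the separated molecules at ωB97M-V/def2-TZVP//B3LYP-D3(BJ)/def2-SVP in the gas phase, came out 0.8 kcal/mol too small, which counts as a hit.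

The charges are IAO charges and the bond orders are of Wiberg's kind, in the IAO basis, at B3LYP-D3(BJ)/def2-SVP. At both transition states the reacting atoms form a ring of five atoms, and the two new bonds of each path can be followed separately. The transition state is early in both paths. Along the pairing with the terminal nitrogen on the substituted carbon, N9-C1 has made 35% of its change in bond order at the transition state of the substituted carbon at terminal nitrogen path, and N2-C4 has made 36% of its change in bond order. In the rival pairing, N9-C4 has made 24% of its change in bond order at the transition state of the substituted carbon at substituted nitrogen path, and N2-C1 has made 40% of its change in bond order. At the transition state of the substituted carbon at substituted nitrogen path, N9-C4 is less advanced than N2-C1.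

With both transition states described, the substituted carbon at substituted nitrogen path is favoured over the substituted carbon at terminal nitrogen path, of the paths computed, and the barrier in electronic energy above the separated molecules at ωB97M-V/def2-TZVP//B3LYP-D3(BJ)/def2-SVP in the gas phase of the substituted carbon at substituted nitrogen path lies 4.8 kcal/mol below that of the substituted carbon at terminal nitrogen path. For the products `CO[C@H]1CN(c2c(F)c(F)c(F)c(F)c2F)N=N1` and `CO[C@@H]1CN=NN1c1c(F)c(F)c(F)c(F)c1F`, the reaction energy in electronic energy between the separate, relaxed molecules of the two sides at ωB97M-V/def2-TZVP//B3LYP-D3(BJ)/def2-SVP in the gas phase on the substituted carbon at substituted nitrogen path, -31.8 kcal/mol, is lower than that on the substituted carbon at terminal nitrogen path, -28.4 kcal/mol. A second pair of barriers comes from the method used for the geometries: the barrier in electronic energy above the separated molecules at B3LYP-D3(BJ)/def2-SVP in the gas phase on the substituted carbon at substituted nitrogen path, 9.7 kcal/mol, is lower than that on the substituted carbon at terminal nitrogen path, 15.3 kcal/mol.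

The charges at the saddle points give the last contrast. On the aryl-bearing nitrogen, the charge on N9 at the transition state of the substituted carbon at terminal nitrogen path, -0.17 e, is more positive than that at the transition state of the substituted carbon at substituted nitrogen path, -0.23 e. At the other end of the azide chain, the charge on N2 at the transition state of the substituted carbon at substituted nitrogen path, -0.13 e, is more positive than that at the transition state of the substituted carbon at terminal nitrogen path, -0.18 e. On the alkene side, C4 and C1 show a charge of 0.07 e on C4 at the transition state of the substituted carbon at terminal nitrogen path and a charge of -0.27 e on C1. Across the rival pairing the same atoms show a charge of 0.12 e on C4 at the transition state of the substituted carbon at substituted nitrogen path and a charge of -0.35 e on C1. Does the charge on N9 at the transition state go along with the barrier?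

In this pair the lower barrier in electronic energy above the separated molecules at ωB97M-V/def2-TZVP//B3LYP-D3(BJ)/def2-SVP in the gas phase goes with the more negative charge on N9 at the transition state.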